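`O=C(c1ccc([C:6]#[N+:5][S-:8])cc1)C(F)(F)F.CO[CH:3]=[CH2:7]`

C6-C3 and S8-C7 are the two bonds you have to make in `O=C(c1ccc([C:6]#[N+:5][S-:8])cc1)C(F)(F)F.CO[CH:3]=[CH2:7]>>CO[C@H:3]1[C:6](c2ccc(C(=O)C(F)(F)F)cc2)=[N:5][S:8][CH2:7]1`, and C6-N5 and C3-C7 are the two multiple bonds that have to change. The step drawn here, read from left to right, is a 1,3-dipolar cycloaddition of a nitrile sulfide to an alkene.

What are the two molecules you start from? The one on the left is a benzene ring with two groups opposite each other, in the para relationship. One is a trifluoroacetyl group, a ketone carbonyl that bears a trifluoromethyl group. The other is the reacting chain, with C6, N5 and S8 in a row. C6 is attached to the benzene ring, carries no hydrogen and has a triple bond to N5. N5 bears a formal positive charge, and S8, the end of the chain, bears a formal negative charge.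

And the molecule on the right? That is methyl vinyl ether, with a double bond between C3 and C7. C3 carries the methoxy oxygen and one hydrogen, while C7 is a methylene end with two hydrogens.

Which end meets which? As drawn, C6 bonds to C3, the carbon with the methoxy group, and S8 bonds to C7, the methylene end. C3-C7 drops to a single bond, and C6-N5 goes from a triple bond to a double bond.

What do you get? You get a neutral five-membered ring, closed by the two new bonds, with both formal charges gone. C6 bears the benzene ring, with the trifluoroacetyl group unchanged on it, and C3 is now a stereocentre bearing the methoxy group and its hydrogen.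

On geometries from B3LYP-D3(BJ)/def2-SVP throughout: electronic energies in the gas phase, with barriers from the separated molecules. This step's barrier reads 13.8 kcal/mol at M06-2X/def2-TZVP and 12.1 kcal/mol at ωB97M-V/def2-TZVP, a move by -1.7 kcal/mol. That move has a median of -1.4 kcal/mol in its class (453 steps computed alike) and runs from -2.0 kcal/mol to -0.9 kcal/mol in eight of ten: this step lies inside that span. In eight of ten or more of these steps the class's median, added to the barrier at M06-2X/def2-TZVP, gave the barrier at ωB97M-V/def2-TZVP to within 0.6 kcal/mol: on a next step of the class computed alike allow for that much. For this step the sum is 12.4 kcal/mol and the barrier at ωB97M-V/def2-TZVP 12.1 kcal/mol: 0.3 kcal/mol apart, within the allowance.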